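Student: What has to happen to the bonds in `O=Cc1cccc[c:7]1-[c:6]1[n:1][o:5][c:4](=O)[o:9]1>>O=Cc1cccc[c:7]1[N:1]=[C:6]=[O:9].O=[C:4]=[O:5]`, and how high is the barrier?

Tutor: Begin with the bonds to be made and broken. C7-N1 forms, and C7-C6, N1-O5 and C4-O9 break. That makes one bond made and three broken. Beside them, C6-O9 rises to a double bond and O5-C4 rises to a double bond.

Now look at where those atoms sit. The reactant carries a five-membered ring of two carbons, two oxygens and one nitrogen, and a six-membered carbon ring hangs on it through a single bond. Going round the five-membered ring, C6 is joined to N1, N1 to O5, O5 to C4, C4 to O9, and O9 back to C6. C4 also carries a carbonyl oxygen outside the ring, which has no label and keeps its double bond. C6 holds the six-membered ring through C7, the ring carbon whose neighbour bears the formyl group. No bond of the formyl group changes, and it stands the same in the product.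

Next, go through the neighbours atom by atom. C7 starts bonded to C6 and ends bonded to N1, so the six-membered ring changes its point of attachment from carbon to nitrogen. N1 keeps C6 as a neighbour, gives up O5 and takes on C7. C6 gives up C7 and keeps N1 and O9, ending with a double bond to each. O9 gives up C4 and stays on C6. N1, C6 and O9 make up the isocyanate group, attached to the six-membered ring at C7. C4 gives up O9 and keeps O5 and its carbonyl oxygen, and those three atoms leave as carbon dioxide. One molecule goes in, two come out, and neither product keeps the five-membered ring.

What remains is the height of the barrier between these two ends. Energies are electronic, at B3LYP-D3(BJ)/def2-SVP; the barrier is counted from the minimum at the reactant end of the path; each number in a solvent rests on single points at the gas-phase geometries and is set against the gas phase; 0.5 kcal/mol or less counts as about the same. For this step the calculation finds a barrier of 38.6 kcal/mol in the gas phase. The conductor-like model raises the barrier by 0.1 kcal/mol in acetonitrile and leaves it unchanged to the tenth of a kcal/mol in toluene: both count as about the same as in the gas phase. SMD lowers the barrier by 0.1 kcal/mol in acetonitrile and leaves it unchanged to the tenth of a kcal/mol in toluene: both count as about the same as in the gas phase. Which of the two continuum models is used, the conductor-like one or SMD, moves the barrier by no more than 0.5 kcal/mol for either solvent. The charges are IAO charges. The labelled atoms are C7 on the six-membered ring and C6, N1, O5, C4 and O9 of the ring that opens; at them C7-N1 forms, C7-C6, N1-O5 and C4-O9 break, and C6-O9 and O5-C4 each rise to a double bond. The labelled atoms bear 0.37 e more charge, whatever its sign, at the transition state than at the reactant end of the path. In every 100 steps computed alike whose labelled atoms bear over 0.10 e more charge, signs aside, at the transition state, acetonitrile in the conductor-like model lowers the barrier in 71, raises it in 9 and leaves it about the same in 20: this step belongs to the 20 with about the same barrier; in SMD acetonitrile leaves this step's barrier about the same.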